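Which bonds have to be made and broken in `C[C@H:5]1[N:3]=[CH:1]O[O:4]1>>C/[CH:5]=[N:3]/[CH:1]1O[O:4]1`? C1-O4 has to form and C5-O4 has to break. Alongside them, C1-N3 drops to a single bond and C5-N3 rises to a double bond.

A class means here the same pattern of bonds that form, break or change their order, between the same elements; its members are steps of two public data sets, computed anew.

What is the reactant? It is a five-membered ring made up of C5, N3, C1, an oxygen that carries no label, and O4. The two oxygens are bonded to each other, so the ring holds a peroxide link.

What sits at the reacting atoms? C5 bears a methyl group and a hydrogen, and it is drawn as a stereocentre. C1 bears one hydrogen, is double-bonded to N3 and is single-bonded to the unlabelled oxygen. N3 is bonded to C1 and C5 and bears nothing else. O4 is bonded to C5 and to the unlabelled oxygen. No atom carries a formal charge.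

What does the step do to the ring? O4 exchanges C5 for C1 as its carbon partner, while the oxygen-oxygen bond stays in place. At the saddle point the reacting atoms C1, N3, C5 and O4 form a ring of four atoms.

What is new in the product? It is a dioxirane: a three-membered ring of C1, O4 and the unlabelled oxygen. C1 keeps its hydrogen and now bears N3 as a substituent through a single bond. N3 belongs to an open-chain imine, and C5 is now its doubly bonded carbon, with the methyl group and one hydrogen, and no longer a stereocentre.

Electronic energies in the gas phase, barriers from the minimum at the reactant end of the path; both levels on geometries from B3LYP-D3(BJ)/def2-SVP. This step's barrier reads 68.7 kcal/mol at B3LYP/def2-SVP and 68.6 kcal/mol at B3LYP-D3(BJ)/def2-SVP, a move by -0.1 kcal/mol. The 72 steps of its class computed alike show -0.7 kcal/mol in the median for that change, eight of ten between -1.3 kcal/mol and -0.2 kcal/mol: this step lies over the upper end of that span. What to allow for on a next step of this class computed alike: 0.6 kcal/mol around the barrier at B3LYP/def2-SVP with the class's median added, as in eight of ten or more of these steps. This step's own sum, 68.0 kcal/mol, misses its barrier at B3LYP-D3(BJ)/def2-SVP by 0.6 kcal/mol: within the allowance; that allowance is the span's longer side: a step can lie beyond the nearer end of the span and within the allowance; with nothing added the two barriers lie 0.1 kcal/mol apart; this step is one of the 72 steps counted.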